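How high is the barrier of the step `CCC/[N:8]=[CH:7]/[C:2](CC)=[N+:1]=[N-:4]>>CCC[n:8]1[cH:7][c:2](CC)[n:1][n:4]1` at each of three levels of theory, and how far do the values differ?

One bond forms, N8-N4, and no bond breaks as drawn. N8-C7 and C2-N1 drop to single bonds, and C7-C2 rises to a double bond. N8 is the imine nitrogen that carries the propyl group, and N4 is the end nitrogen of the diazo group, with a formal negative charge in the reactant, while N1 beside it bears the formal positive charge. C2 carries the ethyl group. The product has no formal charges and holds a five-membered ring. Its atoms, in order, are N8, C7, C2, N1 and N4, so the ends of the chain N8 to N4 meet. The step drawn here, read from left to right, is a ring closure of an alpha-diazoimine to a 1,2,3-triazole.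

The saddle point and the minima on both sides were optimised at B3LYP-D3(BJ)/def2-SVP, and every other level is a single point on those geometries. What barrier does each level give? What reaction energy belongs to each? How far does each single-point barrier stand from that of the geometry's own level?

For the answers, unless the sentence names something else, read every energy as electronic energy at B3LYP-D3(BJ)/def2-SVP in the gas phase and every barrier as measured from the reactant at its lowest located minimum. The optimised structures themselves lead to a barrier of 9.8 kcal/mol at B3LYP-D3(BJ)/def2-SVP in the gas phase, in electronic energy, above the reactant at its lowest located minimum. The first single point gives a barrier of 9.8 kcal/mol at PBE0-D3(BJ)/def2-SVP//B3LYP-D3(BJ)/def2-SVP in the gas phase, in electronic energy, above the reactant at its lowest located minimum. The second single point gives a barrier of 10.7 kcal/mol at ωB97M-V/def2-TZVP//B3LYP-D3(BJ)/def2-SVP in the gas phase, in electronic energy, above the reactant at its lowest located minimum.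

Now the reaction energies, in the same order of levels. The optimised minima of reactant and product come with a -22.7 kcal/mol reaction energy at B3LYP-D3(BJ)/def2-SVP in the gas phase, in electronic energy, between the reactant and the product, each at its lowest located minimum. The first single point yields a -28.9 kcal/mol reaction energy at PBE0-D3(BJ)/def2-SVP//B3LYP-D3(BJ)/def2-SVP in the gas phase, in electronic energy, between the reactant and the product, each at its lowest located minimum. The second single point yields a -28.4 kcal/mol reaction energy at ωB97M-V/def2-TZVP//B3LYP-D3(BJ)/def2-SVP in the gas phase, in electronic energy, between the reactant and the product, each at its lowest located minimum.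

The shifts remain, taken level by level. For the first single point, from B3LYP-D3(BJ)/def2-SVP to PBE0-D3(BJ)/def2-SVP//B3LYP-D3(BJ)/def2-SVP the barrier, counted from the reactant at its lowest located minimum, moves by 0.0 kcal/mol: the two values count as about the same; both barriers are in electronic energy in the gas phase. For the second, with B3LYP-D3(BJ)/def2-SVP as the reference, ωB97M-V/def2-TZVP//B3LYP-D3(BJ)/def2-SVP moves the barrier, counted from the reactant at its lowest located minimum, by no more than 0.9 kcal/mol, in electronic energy in the gas phase: the two values count as about the same.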